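In the step `C[C:9](C)=[S+:5][O-:7].FC(F)(F)[C:4]#[CH:2]>>C[C:9]1(C)[S:5][O:7][C:4](C(F)(F)F)=[CH:2]1`, which bonds change, how high is the barrier, and what does the transition state look like?

A forecaster answering blind had the structures, the bonds that change, the level, the medium and the question in front of it, and it had no number from the calculation. Partner A is `C[C:9](C)=[S+:5][O-:7]`, which bears S5, O7 and C9, and partner B is `[CH:2]#[C:4]C(F)(F)F`, which bears C2 and C4. In partner A, C9 carries two methyl groups and a double bond to S5, and S5 carries O7, with a formal positive charge on S5 and a formal negative charge on O7. In partner B, C2 is the terminal carbon of the triple bond, with one hydrogen, and C4 carries the trifluoromethyl group. Two bonds form, C9-C2 and O7-C4. The drawn product is a five-membered ring made of C9, S5, O7, C4 and C2. As drawn, C2-C4 drops to a double bond and C9-S5 drops to a single bond.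

The forecaster reasoned that the trifluoromethyl group should leave partner B poor in electrons and make C2 its electrophilic end. It reasoned, probably mistakenly, that the two methyl groups should make C9 the nucleophilic end of partner A (that end is more likely the oxygen, O7). In line with its premise, the forecaster judged O7 to be a weaker donor toward carbon. It thought that C4 would be shielded by the trifluoromethyl group. The forecaster expected donation from C9 into C2 to be the main interaction. The forecaster expected C9-C2 to be the more advanced of the forming bonds at the transition state and O7-C4 to trail it, and it guessed a length for each. The forecaster thought partner A a weak dipole and, mistakenly, partner B a poor acceptor at a tertiary carbon (partner B has no tertiary carbon, and its electrophilic end is the terminal C2). It concluded that these two features, as it saw them, would raise the barrier. The forecaster reasoned that the loss of the triple bond would pull the other way, and it guessed one figure for the barrier. The forecaster expected a central transition state, with the look of neither the reactants nor the product.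

Now the calculation, geometry first. The path runs in one stage. At the transition state the reacting atoms form a ring of five atoms. The optimised structure has C9-C2 measuring 2.25 Å at the transition state. The forecast of 2.20 Å for C9-C2 was 0.05 Å too short, which counts as a hit. For the carbon-oxygen bond, the same structure has O7-C4 measuring 2.10 Å. On this bond, the forecast of 2.40 Å for O7-C4 was 0.30 Å too long. The path closes the ring with C9-C2 measuring 1.51 Å at the product end of the path and O7-C4 measuring 1.35 Å.

For a second measure of the bonds, the bond orders are of Wiberg's kind, in the IAO basis, at B3LYP-D3(BJ)/def2-SVP. The forming bonds show C9-C2 with a bond order of 0.32 at the transition state and O7-C4 with a bond order of 0.30. The bond order of C9-C2 at the transition state, 0.32, and that of O7-C4, 0.30, are about the same. The three other bonds that change in computed order show C9-S5 with a bond order of 1.31 at the transition state, C2-C4 with a bond order of 2.49 and S5-O7, which is drawn as a single bond in both reactant and product, with a bond order of 1.15. Set against the whole change, C9-C2 stands at 32% of its change in bond order, and O7-C4 stands at 27% of its change in bond order. On average the two forming bonds stand at 30% of their change in bond order. The blind forecast that the transition state would be central does not hold: this is an early transition state.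

Energies come next. Barriers are counted from the complex of the two partners; unless something else is named they are given in electronic energy with zero-point energy, in the gas phase, at M06-2X/def2-TZVP//B3LYP-D3(BJ)/def2-SVP. The frontier orbitals open this part. Partner A has the HOMO of partner A at -6.4 eV at B3LYP-D3(BJ)/def2-SVP and the LUMO of partner A at -1.8 eV at B3LYP-D3(BJ)/def2-SVP. Partner B has the HOMO of partner B at -8.9 eV at B3LYP-D3(BJ)/def2-SVP and the LUMO of partner B at -0.3 eV at B3LYP-D3(BJ)/def2-SVP. The gap from the HOMO of partner A to the LUMO of partner B at B3LYP-D3(BJ)/def2-SVP, 6.1 eV, is smaller than the gap from the HOMO of partner B to the LUMO of partner A at B3LYP-D3(BJ)/def2-SVP, 7.1 eV.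

The next item is the cost of bending the partners into the shape of the transition state. The electronic distortion energy of partner B at B3LYP-D3(BJ)/def2-SVP in the gas phase, 10.2 kcal/mol, is smaller than that of partner A, 14.6 kcal/mol. The 14.6 kcal/mol of electronic energy to distort partner A, the 10.2 kcal/mol of electronic energy to distort partner B and the electronic interaction energy of -12.7 kcal/mol between them add up to the barrier of 12.1 kcal/mol in electronic energy above the separated molecules at B3LYP-D3(BJ)/def2-SVP in the gas phase. For the step as a whole the calculation gives a -45.3 kcal/mol reaction energy in electronic energy with zero-point energy between the minima at the two ends of the path at M06-2X/def2-TZVP//B3LYP-D3(BJ)/def2-SVP in the gas phase. The height asked about in the question is a barrier in electronic energy with zero-point energy above the complex of the two partners at M06-2X/def2-TZVP//B3LYP-D3(BJ)/def2-SVP in the gas phase that comes to 25.3 kcal/mol. The blind forecast of 20.0 kcal/mol for the barrier in electronic energy with zero-point energy above the complex of the two partners at M06-2X/def2-TZVP//B3LYP-D3(BJ)/def2-SVP in the gas phase was 5.3 kcal/mol too low.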